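`COC(=O)C[C:6]#[N+:2][S-:5].CS[C:3](C)=[CH2:1]>>COC(=O)C[C:6]1=[N:2][S:5][CH2:1][C@:3]1(C)SC`

`CCC[C:6]#[N+:2][S-:5].CS[C:3](C)=[CH2:1]>>CCC[C:6]1=[N:2][S:5][CH2:1][C@@:3]1(C)SC`

The pair shown is made of two reactions of a single class: from left to right as drawn, a 1,3-dipolar cycloaddition of a nitrile sulfide to an alkene each time.

Same in both: the alkene partner on the left-hand side. Its C1 is a terminal methylene end, double-bonded to C3, and C3 carries a methyl group and a methylsulfanyl group. The core of the other partner is shared as well: the chain C6, N2, S5, with a triple bond between C6 and N2, a formal plus charge on N2 and a formal minus charge on S5. In the (methoxycarbonyl)methyl member and the propyl member alike, two molecules stand on the left-hand side and one on the right-hand side, a five-membered ring running C6, N2, S5, C1, C3. New on the right: C6-C3 forms, and S5-C1 forms. C3-C1 drops to a single bond. C6-N2, triple on the left-hand side, is a double bond on the right-hand side, and the formal charges on N2 and S5 are gone. The one change between the members is the group on C6: a methylene carrying a methyl ester in the (methoxycarbonyl)methyl member, a straight chain of three carbons in the propyl member. C6 is one of the atoms whose bonds change. The group sits directly on it on both sides, on the right-hand side as a substituent of the ring carbon double-bonded to N2.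

The level B3LYP-D3(BJ)/def2-SVP and the gas phase are common to the four reaction energies; the structures of reactants and products were optimised once, at B3LYP-D3(BJ)/def2-SVP, and their harmonic frequencies come from that level too; one definition serves both members: right-hand side less left-hand side, taken between the separate, relaxed molecules of the two sides; two reaction energies within 1.0 kcal/mol of each other are too close to call; otherwise the more negative one is named as the lower; the conditions behind a free energy are an ideal gas at 1 atm for each molecule, and 298.15 K; where two molecules become one, the free motion of two is traded for vibration in one, and the entropy so lost puts the reaction energy in free energy above the electronic one.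

For the reaction energy in electronic energy the calculation returns -48.1 kcal/mol for the (methoxycarbonyl)methyl member and -44.9 kcal/mol for the propyl member: the (methoxycarbonyl)methyl member is lower in reaction energy by 3.2 kcal/mol.

The reaction energies in free energy are -27.9 kcal/mol (the (methoxycarbonyl)methyl member) and -26.7 kcal/mol (the propyl member): a difference of 1.2 kcal/mol, and the (methoxycarbonyl)methyl member lies lower.

Run the propyl member's reaction forwards and the (methoxycarbonyl)methyl member's backwards, on paper: the energy of that exchange is the propyl member's reaction energy less the (methoxycarbonyl)methyl member's.

The step from electronic energy to free energy changes the reaction energy of the (methoxycarbonyl)methyl member by +20.2 kcal/mol and that of the propyl member by +18.2 kcal/mol; the difference between the two changes by 2.0 kcal/mol, from +3.2 kcal/mol to +1.2 kcal/mol.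

For this class the count runs over 1,131 pairs, which draw on 621 reactions: signs aside, the median is 17.4 kcal/mol for a reaction energy's shift and 0.7 kcal/mol for a difference's change, and 1.4 kcal/mol bounds the change in eight pairs out of ten; of 879 pairs with a lower member in electronic energy, that member is still the lower in free energy in 802, the other one in none, and the call is too close in 77; that count includes this pair.

In the case of one more pair from this class, the difference in electronic energy serves as the estimate in free energy, to within 1.4 kcal/mol eight times out of ten; in 802 of the 879 ranked pairs the lower member stays the same; the 0.7 kcal/mol of a difference compares with 17.4 kcal/mol for a reaction energy on its own: at least double; agreement between the two settings is counted; the accuracy of the harmonic treatment is a separate matter.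

This pair's own difference changes by 2.0 kcal/mol between the two settings, outside the rule's 1.4 kcal/mol; the (methoxycarbonyl)methyl member stays the lower member, in electronic energy and in free energy.

How often such an estimate holds was counted on some computed cases of the class; for further cases it may hold less often.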